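Note to self: start with the groups on the reacting atoms, read straight off the drawing: `CC[n:6]1[n:5][c:7](-c2ccc(OC)cc2)[o:9][c:1]1=O>>CC[N-:6][N+:5]#[C:7]c1ccc(OC)cc1.O=[C:1]=[O:9]`. As drawn, from left to right, this step is a loss of carbon dioxide from a 1,3,4-oxadiazol-2(3H)-one to a nitrile imine.

The reactant is a five-membered ring of two nitrogens, two carbons and one oxygen. N6 carries the ethyl group through its methylene carbon, and its ring neighbours are N5 and C1. C1 is the carbonyl carbon: it bears the exocyclic oxygen, and O9 is its other ring partner. C7 carries the aryl group, a benzene ring with a methoxy group para to the point of attachment, and its ring neighbours are N5 and O9. N5 has no substituent: it is bonded to N6 and C7 alone.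

Two bonds break, C7-O9 and N6-C1, and that cuts the ring into a fragment of three ring atoms and a fragment of two. The fragment with C1 and O9 picks up the exocyclic oxygen and is the carbon dioxide: C1-O9 rises to a double bond, and C1 ends up with two doubly bonded oxygens as its partners. The other fragment is the open chain of the nitrile imine, running from the ethyl group through N6 and N5 to C7 and the aryl group. The reactant is drawn with no formal charges, whereas this chain has two, on neighbouring atoms. N6 is the chain's end nitrogen and bears the formal negative charge. N5 bears the formal positive charge, and C7-N5 is drawn as a triple bond.

Every barrier here is an electronic energy at B3LYP-D3(BJ)/def2-SVP; no structure was relaxed in a solvent model: each such model acts on the gas-phase geometries as they are; each barrier stands above the reactant at its lowest located minimum. For this step the calculation gives a barrier of 53.0 kcal/mol in the gas phase and of 50.0 kcal/mol in a conductor-like polarizable continuum model of toluene; that makes a shift of -3.0 kcal/mol. Taking the 111 counted steps of the class together, the same change of medium shifts the barrier by -2.1 kcal/mol in the median, and by -2.8 kcal/mol to -1.4 kcal/mol in eight of ten; this step belongs to those counted and lies below that span. When a further step of the class is taken up, take 2.1 kcal/mol off the value in the gas phase, and the result estimates that step's barrier in the conductor-like model of toluene, the margin being 0.7 kcal/mol, the span's greatest distance from the median; the margin is as wide as the shift scatters in the class and says nothing of a model's accuracy. Worked through for this step, 53.0 kcal/mol less 2.1 kcal/mol equals 50.9 kcal/mol, while the conductor-like model of toluene gives 50.0 kcal/mol, so that 0.9 kcal/mol lies between the two, outside the margin; the barrier in the gas phase, left as it is, lies 3.0 kcal/mol from the value computed in the conductor-like model of toluene.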